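Which bonds change in this step, and what is its barrier? Reading `[CH:6]#[N+:9][CH2-:5].C/[CH:4]=[CH:8]/C(F)(F)F>>C[C@H:4]1[CH2:5][N:9]=[CH:6][C@@H:8]1C(F)(F)F`, a methyl group sits on C4 and a trifluoromethyl group on C8, the two alkene carbons, each of which also carries one hydrogen. As drawn, from left to right, this step is a 1,3-dipolar cycloaddition of a nitrile ylide to an alkene. The nitrile ylide `[CH:6]#[N+:9][CH2-:5]` is a chain of three heavy atoms: C6 carries one hydrogen and a triple bond to N9, N9 carries a formal positive charge, and C5 is a methylene end with a formal negative charge. The alkene `C/[CH:4]=[CH:8]/C(F)(F)F` is drawn as the trans isomer, with its methyl and trifluoromethyl groups on opposite sides of the C8-C4 double bond. Two bonds form: C6-C8 joins the hydrogen-bearing end of the ylide to the carbon with the trifluoromethyl group, and C5-C4 joins the methylene end to the carbon with the methyl group. C8-C4 drops to a single bond, and the carbon-nitrogen triple bond is a double bond in the product. The product `C[C@H:4]1[CH2:5][N:9]=[CH:6][C@@H:8]1C(F)(F)F` is neutral, a five-membered ring of C4, C5, N9, C6 and C8, in which C4 and C8 are stereocentres.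

Every structure stays as optimised in the gas phase; a solvent model changes the energy alone; barriers are heights above the separated molecules; the level is B3LYP-D3(BJ)/def2-SVP throughout, and the kind of energy is electronic. In the gas phase this step's barrier is 2.9 kcal/mol; in a conductor-like polarizable continuum model of acetonitrile it is 4.8 kcal/mol: a change of +1.9 kcal/mol. Across the 166 steps counted in this class, the median of the shifts is +1.8 kcal/mol, and +0.8 kcal/mol to +2.7 kcal/mol is the span of eight in ten; this step, itself counted, lies within that span. Where a further step of this class comes in, the class's rule gives that step's barrier in the conductor-like model of acetonitrile as the one in the gas phase plus 1.8 kcal/mol, the margin being 1.0 kcal/mol, the farthest that the span runs from its median; what the margin covers is the shift's spread among the counted steps, not a model's error; at 1.0 kcal/mol the margin is over half of the median's 1.8 kcal/mol: the rule says which way the barrier shifts rather than how far. With this step's own numbers the rule reads 2.9 kcal/mol plus 1.8 kcal/mol, or 4.7 kcal/mol; in the conductor-like model of acetonitrile the calculation finds 4.8 kcal/mol, so that 0.1 kcal/mol lies between the two, inside the margin; without the 1.8 kcal/mol of the rule the gap is 1.9 kcal/mol.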